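`Clc1ccc([C:10](=[CH:8]/[CH:9]=[CH2:5])/[CH:6]=[CH:4]\[CH3:3])cc1`

On the board we have one chain and one ring. C10 carries the para-chlorophenyl group, and two arms leave it. On one arm C10 is double-bonded to C8, and C8 carries a vinyl group, with C9 next to it and C5 at its end. On the other arm C10 is joined by a single bond to C6, C6 is double-bonded to C4, and C4 carries the methyl carbon C3, with H3 as the hydrogen we watch. The reactant, `Clc1ccc([C:10](=[CH:8]/[CH:9]=[CH2:5])/[CH:6]=[CH:4]\[CH3:3])cc1`, is thus a conjugated chain of three double bonds from C4 to C5, with the aryl group attached at C10 inside that chain.

Both paths take H3 off C3, and the fork lies in where it lands. In the one-five hydrogen shift to E-alkene, `C=C/[CH:8]=[C:10](c1ccc(Cl)cc1)\[CH:6]=[CH:4]/[CH3:3]>>C=C[CH2:8]/[C:10](c1ccc(Cl)cc1)=[CH:6]\[CH:4]=[CH2:3]`, H3-C3 breaks and H3-C8 forms. C3-C4 rises to a double bond, C6-C10 rises to a double bond, C4-C6 drops to a single bond and C10-C8 drops to a single bond. C8 ends up as a methylene carbon between C10 and the vinyl group, in `C=C/C=C(\CC=C)c1ccc(Cl)cc1`.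

In the one-seven hydrogen shift to EZ-alkenes, `Clc1ccc([C:10](=[CH:8]/[CH:9]=[CH2:5])/[CH:6]=[CH:4]\[CH3:3])cc1>>Clc1ccc([C:10](/[CH:8]=[CH:9]\[CH3:5])=[CH:6]/[CH:4]=[CH2:3])cc1`, H3-C3 breaks and H3-C5 forms. C3-C4 rises to a double bond, C6-C10 rises to a double bond and C8-C9 rises to a double bond. C4-C6 drops to a single bond, C10-C8 drops to a single bond and C9-C5 drops to a single bond. C5 becomes the new methyl carbon and C3 the new methylene end, and the product as drawn, `C=C/C=C(\C=C/C)c1ccc(Cl)cc1`, has the same connectivity as the reactant.

Now a forecaster reasoned from these structures alone. The forecaster pictured the one-five shift as a compact, roughly flat cyclic array around H3. That array should be tight, with H3 spanning two carbons kept close together. The one-seven shift should run through a larger helical array, reached by twisting the long chain between C3 and C5. The forecaster argued that a flexible chain could reach this antarafacial geometry readily. The aryl group on C10 should act alike in both arrays, so it should not decide the comparison. The forecaster expected that the one-seven shift would have the lower barrier, and it guessed at the size of the gap.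

Energies are given in electronic energy at ωB97M-V/def2-TZVP//B3LYP-D3(BJ)/def2-SVP in the gas phase, unless something else is named, and a barrier is counted from the reactant at its lowest located minimum. The blind forecast that the one-seven hydrogen shift to EZ-alkenes path would have the lower barrier holds: the barrier in electronic energy above the reactant at its lowest located minimum at ωB97M-V/def2-TZVP//B3LYP-D3(BJ)/def2-SVP in the gas phase on the one-five hydrogen shift to E-alkene path, 40.5 kcal/mol, is higher than that on the one-seven hydrogen shift to EZ-alkenes path, 27.2 kcal/mol. As for the margin between the two paths, the blind forecast of 10.0 kcal/mol for the gap by which the one-seven hydrogen shift to EZ-alkenes path would lie below the other, both barriers taken in electronic energy above the reactant at its lowest located minimum at ωB97M-V/def2-TZVP//B3LYP-D3(BJ)/def2-SVP in the gas phase, came out 3.3 kcal/mol too small.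

We turn to the two saddle points. The charges are IAO charges and the bond orders are of Wiberg's kind, in the IAO basis, at B3LYP-D3(BJ)/def2-SVP. We take the shift onto C8 and look at the hydrogen in transit. H3-C3 and H3-C8 are about equally far along at the transition state of the one-five hydrogen shift to E-alkene path. In the calculation, the receiving carbon carries a charge of -0.22 e on C8 at the transition state of the one-five hydrogen shift to E-alkene path. Now we do the same for the shift onto C5. At the transition state of the one-seven hydrogen shift to EZ-alkenes path, H3-C3 and H3-C5 are about equally far along. The computed structure has at the receiving carbon a charge of -0.33 e on C5 at the transition state of the one-seven hydrogen shift to EZ-alkenes path.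

Now we set the two barriers side by side. The barrier in electronic energy above the reactant at its lowest located minimum at ωB97M-V/def2-TZVP//B3LYP-D3(BJ)/def2-SVP in the gas phase of the one-seven hydrogen shift to EZ-alkenes path lies 13.3 kcal/mol below that of the one-five hydrogen shift to E-alkene path. At the fork, the one-seven hydrogen shift to EZ-alkenes path is favoured over the one-five hydrogen shift to E-alkene path, of the paths computed.

How far along the path do the two saddle points stand, and how do they compare? The transition state is central in both paths, and the two paths are about the same in the mean share of their change in bond order that the two forming and breaking bonds have made, the charge on H3, the charge on C3 and the synchronicity, all at the transition state.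

The two sides of each reaction come next. The reaction energy in electronic energy between the separate, relaxed molecules of the two sides at ωB97M-V/def2-TZVP//B3LYP-D3(BJ)/def2-SVP in the gas phase on the one-five hydrogen shift to E-alkene path, 4.2 kcal/mol, is higher than that on the one-seven hydrogen shift to EZ-alkenes path, 0.0 kcal/mol. Last, we read the two barriers at the level of the geometries, where the barrier in electronic energy above the reactant at its lowest located minimum at B3LYP-D3(BJ)/def2-SVP in the gas phase on the one-five hydrogen shift to E-alkene path, 37.5 kcal/mol, is higher than that on the one-seven hydrogen shift to EZ-alkenes path, 20.8 kcal/mol.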